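The forecaster's first thought on seeing the structures concerned the ring and what it would give up. The step, with its reacting atoms labelled, is `O=C([C@H]1[C@H](C(=O)O)C=CC=C1O)[c:7]1[c:4]([O:12][C:11]([CH:2]=[CH2:10])(C)C)[cH:3][c:5]([cH:6]c1)C(O[C@H]1[C@H](NC(c2ccc(O)cc2)=O)CS(=O)(=O)CCC1)=O>>C1=C[C@@H](C(O)=O)[C@@H](C(O)=C1)C([C:7]1[C:4]([C@H:3]([CH2:10][CH:2]=[C:11](C)C)[C:5](=[CH:6]C=1)C(O[C@@H]1CCCS(=O)(C[C@H]1NC(=O)c1ccc(cc1)O)=O)=O)=[O:12])=O`. The change drawn is a Claisen rearrangement of an allyl aryl ether. In the reactant O12 joins ring carbon C4 to C11, which bears two methyl groups and the vinyl group C10-C2. C3 is a ring neighbour of C4, and C5 next to it carries the ester group. C7, the other ring neighbour of C4, carries the acyl group. Between the two structures C10-C3 forms and C11-O12 breaks. O12-C4 becomes a double bond, C2-C11 rises to a double bond and C10-C2 drops to a single bond.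

The forecaster reasoned that the loss of the ring's aromatic character would be the main cost of the step. It reasoned that the tertiary C11 would have a weak bond to O12, and that the allyl fragment should carry a developing positive charge well. The forecaster argued that the acyl group on C7 and the ester group on C5 would make the aryloxy fragment a better leaving partner. The forecaster judged that the ester group beside C3 and the two methyl groups would push the other way. The forecaster concluded that these factors would leave the barrier somewhat under that of the unsubstituted ether. For the transition state the forecaster expected advanced cleavage and early bond formation. The forecaster reasoned that the tertiary centre would stretch C11-O12 strongly. It reasoned that C10-C3 should stay long because the ring should resist giving up its pi system.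

For the energies, gas-phase electronic energy is meant, counted from the starting minimum. A neural network potential named OrbMol v2 provided both energies and geometries. The climb of this step comes out as a barrier of 32.5 kcal/mol. The blind guess of 31.0 kcal/mol for the barrier came out 1.5 kcal/mol too low. Across the step the calculation finds a reaction energy that comes to 12.7 kcal/mol between the two end minima. The path started from one starting conformer.

The geometry comes next. GFN2-xTB supplied the bond orders, of Wiberg's kind. Around the ring the saddle point has C4-C3 with a bond order of 1.18 in the transition structure, C3-C5 with a bond order of 1.26 and C4-C7 with a bond order of 1.14. Beside these stand O12-C4 with a bond order of 1.48 and C5-C6 with a bond order of 1.49. The chain contributes C2-C11 with a bond order of 1.43 and C10-C2 with a bond order of 1.47.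

In the product the new bond stands as C10-C3 measuring 1.58 Å at the path's product end. The saddle point shows C10-C3 with a bond order of 0.33 at the saddle point and C10-C3 measuring 2.19 Å in the transition state. The forecast of 2.45 Å for C10-C3 proved 0.26 Å too long. For the breaking bond, the reactant has C11-O12 of length 1.47 Å at the path's start. At the saddle point the computed structure has C11-O12 with a bond order of 0.19 in the transition state and C11-O12 measuring 2.25 Å in the transition state. The forecast of 2.20 Å for C11-O12 came out 0.05 Å too short. The potential mimics ωB97M-V in def2-TZVPD. The energy of the saddle point was lowered by three tenths of a kcal/mol, a shift fitted to DFT on like steps.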